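What sits on the reacting atoms? The reaction as drawn is `COc1ccc(/[C:1](=[N:6]\C)[O:7][C:8](C)=O)cc1>>COc1ccc([C:1]([N:6](C)[C:8](C)=O)=[O:7])cc1`. The step drawn here, read from left to right, is a Mumm rearrangement.

On the left stands `C/[N:6]=[C:1](/[O:7][C:8](C)=O)c1ccc(OC)cc1`. Its central carbon, C1, carries a para-methoxyphenyl ring, a double bond to N6 and a single bond to O7. N6 bears one methyl group. O7 links C1 to C8, the carbonyl carbon of an acetyl group, and C8 carries a methyl group and a carbonyl oxygen of its own. Both O7 and N6 are therefore neighbours of C1, and the acetyl group is attached through O7.

Which bonds change? N6-C8 forms. O7-C8 breaks. C1-O7 rises to a double bond, and C1-N6 drops to a single bond. O7 and N6 are both bonded to C1, so the acetyl group changes from one neighbour of C1 to the other. Both sides hold the same atoms: one molecule turns into an isomer of itself.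

What is new in the product? In `COc1ccc([C:1](=[O:7])[N:6](C)[C:8](C)=O)cc1` O7 is a carbonyl oxygen, bonded to C1 alone. N6 has lost its double bond and bears three carbons: its methyl group, C1 and C8. Two carbonyl groups, the one at C1 and the one at C8, now share this nitrogen.

One level throughout, B3LYP-D3(BJ)/def2-SVP, gas phase, geometries and harmonic frequencies included; in this class one molecule passes through the saddle point; each barrier is taken from the reactant at its lowest located minimum. To the electronic barrier is added the change in zero-point energy, the energy that a molecule's vibrations keep even at absolute zero. On this step a correction of -0.7 kcal/mol links the electronic barrier, 16.6 kcal/mol, to the barrier with zero-point energy, 15.9 kcal/mol. With 155 of the class's steps counted the median correction is -0.8 kcal/mol; four in five range from -1.1 kcal/mol to -0.6 kcal/mol; the step told here lies inside that range. With only the electronic barrier of a further step in hand: take off 0.8 kcal/mol, keep 0.3 kcal/mol as margin; at least four of five counted steps lay inside. Here: 16.6 kcal/mol less 0.8 kcal/mol leaves 15.8 kcal/mol, against 15.9 kcal/mol computed: 0.1 kcal/mol apart, inside the margin.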